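`[CH3:6][OH:4].C[C:1](Cc1ccccn1)=[O:3]`

What do the structures themselves show? The carbonyl carbon C1 carries a methyl group and a methylene group that leads to a pyridine ring. C6 of methanol carries O4 and three hydrogens, H6 among them, and O4 holds H4. The step as drawn is `[CH3:6][OH:4].C[C:1](Cc1ccccn1)=[O:3]>>[CH2:6]=[O:4].C[C@H:1](Cc1ccccn1)[OH:3]`. What must change? The bonds H6-C6 and O4-H4 break, and H6-C1 and H4-O3 form. C6-O4 rises to a double bond, and C1-O3 drops to a single bond.

The step drawn here, read from left to right, is an uncatalysed transfer of two hydrogens from an alcohol to a carbonyl group.

What could be guessed from this alone? The forecaster reasoned that no metal or acid would polarize either partner. It expected H6 to be pushed from a scarcely activated carbon onto a carbonyl carbon of limited electrophilicity. The forecaster concluded that the barrier should be hard to climb. For the overall balance, the forecaster reasoned that making formaldehyde should cost more than reducing the ketone would repay. It expected an uphill step, and it thought that a contact between the new hydroxyl group and the ring nitrogen would trim the cost.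

Before any height can be quoted, the terms need fixing: unless something else is named, an energy here is an electronic energy at ωB97M-V/def2-TZVP on geometries from B3LYP-D3(BJ)/def2-SVP in the gas phase, and a barrier is counted from the separated molecules. How high is the climb, then? The calculation gives a barrier of 31.6 kcal/mol in electronic energy above the separated molecules at ωB97M-V/def2-TZVP//B3LYP-D3(BJ)/def2-SVP in the gas phase. The blind forecast of 45.0 kcal/mol for the barrier in electronic energy above the separated molecules at ωB97M-V/def2-TZVP//B3LYP-D3(BJ)/def2-SVP in the gas phase lies 13.4 kcal/mol over the calculated value.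

Is a bare electronic energy enough? Zero-point energy is the energy of vibration that a molecule keeps at absolute zero. That term brings a barrier of 29.1 kcal/mol in electronic energy with zero-point energy above the separated molecules at ωB97M-V/def2-TZVP//B3LYP-D3(BJ)/def2-SVP in the gas phase. Next comes a barrier of 27.9 kcal/mol in enthalpy above the separated molecules at ωB97M-V/def2-TZVP//B3LYP-D3(BJ)/def2-SVP in the gas phase. And what of free energy? Here the calculation has a barrier of 41.2 kcal/mol in free energy (harmonic, 1 atm) above the separated molecules at ωB97M-V/def2-TZVP//B3LYP-D3(BJ)/def2-SVP in the gas phase. Does the treatment of the low modes matter? It brings a barrier of 41.5 kcal/mol in free energy (low modes after Grimme, 1 atm) above the separated molecules at ωB97M-V/def2-TZVP//B3LYP-D3(BJ)/def2-SVP in the gas phase. Does the standard state matter as well? Its change brings a barrier of 39.3 kcal/mol in free energy (harmonic, 1 M) above the separated molecules at ωB97M-V/def2-TZVP//B3LYP-D3(BJ)/def2-SVP in the gas phase. With both changes, the figure is a barrier of 39.7 kcal/mol in free energy (low modes after Grimme, 1 M) above the separated molecules at ωB97M-V/def2-TZVP//B3LYP-D3(BJ)/def2-SVP in the gas phase.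

What do other methods say on the same geometries? The barrier in electronic energy above the separated molecules in the gas phase, always with the saddle point and the minima on both sides as optimised at B3LYP-D3(BJ)/def2-SVP, comes to 22.3 kcal/mol at B3LYP-D3(BJ)/def2-SVP, 28.9 kcal/mol at M06-2X/6-31G(d), 30.3 kcal/mol at M06-2X/def2-TZVP and 31.6 kcal/mol at ωB97M-V/def2-TZVP. Taken one at a time, in electronic energy in the gas phase, the change from B3LYP-D3(BJ)/def2-SVP to M06-2X/6-31G(d)//B3LYP-D3(BJ)/def2-SVP raises the barrier, counted from the separated molecules, by 6.6 kcal/mol. Likewise, in electronic energy in the gas phase, the change from B3LYP-D3(BJ)/def2-SVP to M06-2X/def2-TZVP//B3LYP-D3(BJ)/def2-SVP raises the barrier, counted from the separated molecules, by 8.0 kcal/mol.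

Where does the step lead? The path has a reaction energy in electronic energy between the minima at the two ends of the path at ωB97M-V/def2-TZVP//B3LYP-D3(BJ)/def2-SVP in the gas phase that comes to 7.4 kcal/mol. It also has a reaction energy in electronic energy between the minima at the two ends of the path at B3LYP-D3(BJ)/def2-SVP in the gas phase that comes to 7.6 kcal/mol. The separated molecules show a reaction energy in electronic energy between the separate, relaxed molecules of the two sides at ωB97M-V/def2-TZVP//B3LYP-D3(BJ)/def2-SVP in the gas phase that comes to 5.6 kcal/mol. The blind forecast of 6.0 kcal/mol for the reaction energy in electronic energy between the separate, relaxed molecules of the two sides at ωB97M-V/def2-TZVP//B3LYP-D3(BJ)/def2-SVP in the gas phase lies 0.4 kcal/mol over the calculated value and counts as a hit.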